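`N[C:9](=O)/[C:3](O)=[C:6](/N)[OH:7]`

Four atoms carry the whole change: C9, C3, C6 and O7, which form a ring of four atoms at the saddle point. In the reactant `N[C:9](=O)/[C:3](O)=[C:6](/N)[OH:7]` they stand in a chain. The amide carbon C9 is bonded to C3, C3 is joined to C6 by the drawn double bond, and C6 bears the hydroxyl oxygen O7.

What has to happen within that ring? The products are `N[C:6]#[C:3]O` and `N[C:9](=O)[OH:7]`. The hydroxyl oxygen ends up on the amide carbon, so C9-O7 forms. The amide carbon leaves its neighbour, so C3-C9 breaks. The oxygen leaves its old carbon, so C6-O7 breaks. What remains between C3 and C6 is drawn as a triple bond in the two-carbon fragment, which keeps its hydroxyl group on C3 and its amino group on C6.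

Where do the geometries come from? The saddle point and the minima on both sides of it were optimised at B3LYP-D3(BJ)/def2-SVP in the gas phase, and each of the other levels is a single point on those structures.

How are the energies counted? In what comes next, energies are given in electronic energy at B3LYP-D3(BJ)/def2-SVP in the gas phase, unless something else is named, and a barrier is counted from the minimum at the reactant end of the path.

How high is the climb at the level of the geometries, and what does the step cost from end to end? For the climb the optimisation yields a barrier in electronic energy above the minimum at the reactant end of the path at B3LYP-D3(BJ)/def2-SVP in the gas phase that comes to 84.7 kcal/mol. Between the two ends the same calculation has a reaction energy in electronic energy between the minima at the two ends of the path at B3LYP-D3(BJ)/def2-SVP in the gas phase that comes to 44.1 kcal/mol.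

What does the second level make of the same structures? The single points return a barrier in electronic energy above the minimum at the reactant end of the path at M06-2X/def2-TZVP//B3LYP-D3(BJ)/def2-SVP in the gas phase that comes to 84.9 kcal/mol. As for the shift, going from B3LYP-D3(BJ)/def2-SVP to M06-2X/def2-TZVP//B3LYP-D3(BJ)/def2-SVP, in electronic energy in the gas phase, moves the barrier, counted from the minimum at the reactant end of the path, by 0.3 kcal/mol, which counts as about the same. For the ends of the path there is a reaction energy in electronic energy between the minima at the two ends of the path at M06-2X/def2-TZVP//B3LYP-D3(BJ)/def2-SVP in the gas phase that comes to 39.1 kcal/mol.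

And the third level? Here the single points come out with a barrier in electronic energy above the minimum at the reactant end of the path at ωB97M-V/def2-TZVP//B3LYP-D3(BJ)/def2-SVP in the gas phase that comes to 81.1 kcal/mol. The step from end to end has a reaction energy in electronic energy between the minima at the two ends of the path at ωB97M-V/def2-TZVP//B3LYP-D3(BJ)/def2-SVP in the gas phase that comes to 42.2 kcal/mol. Set against the starting level, going from B3LYP-D3(BJ)/def2-SVP to ωB97M-V/def2-TZVP//B3LYP-D3(BJ)/def2-SVP, in electronic energy in the gas phase, lowers the barrier, counted from the minimum at the reactant end of the path, by 3.6 kcal/mol.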